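Exam question: in the step `C[Si](C)(C)[C:7]1=[CH:9][S:2][C@H:1]1C>>C[Si](C)(C)/[C:7](=[CH:1]\C)[CH:9]=[S:2]`, which bonds change, and how does its barrier stand between two kinds of calculation? C1, at one end of the breaking bond, carries a methyl group and a hydrogen and is a stereocentre; its ring neighbour C7 carries the trimethylsilyl group, and S2, at the other end, has no substituent. As drawn, from left to right, this step is a four-electron ring opening of a 2H-thiete. The reactant is a four-membered ring of one sulfur and three carbons, with its double bond at C9-C7 and a hydrogen on C9. S2-C1 breaks, C9-C7 drops to a single bond, and S2-C9 and C7-C1 each rise to a double bond. The product is an open chain: S2 is a terminal sulfur on C9, and the new double bond at C7-C1 has, as drawn, its methyl group cis to the trimethylsilyl group. Geometries from B3LYP-D3(BJ)/def2-SVP; on them electronic energies in the gas phase, barriers from the reactant at its lowest located minimum. From B3LYP-D3(BJ)/def2-SVP to B3LYP-D3(BJ)/def2-TZVP this step's barrier goes from 20.6 kcal/mol to 20.4 kcal/mol: by -0.2 kcal/mol. In its class the 106 steps computed alike have a median move of 0.0 kcal/mol; between -0.3 kcal/mol and +0.6 kcal/mol fall eight of ten moves: this step lies inside that span. The class's median move is small, 0.0 kcal/mol, so it is the allowance that counts; what carries over to a next step computed alike is the barrier at B3LYP-D3(BJ)/def2-SVP plus the class's median, with an allowance of 0.6 kcal/mol, as an estimate of the barrier at B3LYP-D3(BJ)/def2-TZVP: no fewer than eight of ten counted steps lay within the allowance. The bare distance between this step's two barriers is 0.2 kcal/mol; with the median added the sum reads 20.6 kcal/mol and misses by 0.2 kcal/mol: within the allowance. This step is not among the 106 steps counted.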